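Take the reaction as drawn, `[CH:2]#[N+:7][NH-:8].C[N:5]=[CH2:6]>>C[N:5]1[CH:2]=[N:7][NH:8][CH2:6]1`, and start with what sits on the reacting atoms. On the left stands `[CH:2]#[N+:7][NH-:8]`, a chain of three heavy atoms: C2, N7, N8. What does C2 carry? One hydrogen and nothing else, and a triple bond joins it to N7. N7, in the middle of the chain, bears no hydrogen and no group, and it has the formal positive charge. N8, at the other end, has one hydrogen and the formal negative charge. So this molecule has no carbon group on any of its three atoms. Beside it stands `C[N:5]=[CH2:6]`. Here a methyl group sits on N5, and C6 is a methylene end, joined to N5 by a double bond. Of the five reacting atoms, then, N5 is the one that bears a carbon group. On the right stands `C[N:5]1[CH:2]=[N:7][NH:8][CH2:6]1`, drawn with no formal charges.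

As drawn, from left to right, this step is a 1,3-dipolar cycloaddition of a nitrile imine to an imine.

Now let us go through the step, bond by bond. What has to happen between these atoms? Two bonds form. C2-N5 is a new bond, and it joins the hydrogen-bearing carbon of the chain to the methyl-bearing nitrogen. N8-C6 is the other new bond, and it joins the far end of the chain to the methylene end. N5-C6 drops to a single bond. And C2-N7? It is drawn triple on the left and double on the right. Does any hydrogen move? None does: C2 keeps its hydrogen, N8 keeps its hydrogen and C6 keeps both of its hydrogens. Where does the methyl group end up? It stays on N5, whose three neighbours in the product are the methyl carbon, C2 and C6. Now walk round the product: N5 to C2, C2 to N7, N7 to N8, N8 to C6, and C6 to N5, so a ring of five atoms closes. In that ring, C2 stands between two nitrogens, and so does C6. What about the saddle point itself? There the reacting atoms form a ring of five atoms.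

At B3LYP-D3(BJ)/def2-SVP in the gas phase: electronic energies, counted from the complex of the two partners; a bond's progress is the share made of its change in Wiberg bond order between the path's two ends. 10.0 kcal/mol up to the saddle point, -52.4 kcal/mol from end to end of the path. The saddle point in numbers: C2-N5 2.03 Å (bond order 0.34) and N8-C6 2.66 Å (bond order 0.12). There the two forming bonds have come 20% of their way on the mean; in its class, 39 steps computed alike, the median is 21% and eight of ten lie between 19% and 24%: this step lies at the lower edge of that span, within a point of its end. These steps split at their median reaction energy, -52.4 kcal/mol: the more downhill half has its saddle points at a median of 20%, the other half at 22%: 2 points apart, the more downhill half the less far along, but step by step the tie is weak (a correlation of +0.39 between reaction energy and progress; under +0.50): in this class the two halves do not part clearly; this step is of the more downhill half. Over 154 classes computed alike the classes' saddle points lie at a median of 26% in the most downhill third of the classes, by their median reaction energies (-108.0 kcal/mol to -35.0 kcal/mol), of 39% in the middle third and of 51% in the third at the uphill end (-10.0 kcal/mol to +38.3 kcal/mol); this step's class, at -52.4 kcal/mol, stands in the first third; for related steps textbooks know this direction, the more downhill the earlier the saddle point, as the Hammond postulate. On a next step of this step's class allow for 3 points to either side of the class's median: eight of ten or more of its steps lie within that.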